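At the reactant end of the path no bond has started to change, and what I have in hand is a single neutral molecule, `[SiH3]C/C=C/c1cccc(Cl)c1`. The whole step, with the reacting atoms labelled, is `Clc1cccc(/[CH:5]=[CH:4]/[CH2:2][SiH3:9])c1>>Clc1cccc([C@H:5]([SiH3:9])[CH:4]=[CH2:2])c1`. The step drawn here, read from left to right, is a 1,3-silyl shift of an allylsilane.

Take the starting material apart as a synthetic chemist does when planning a route. There is a benzene ring of six carbons, and it carries two groups: a chlorine and a three-carbon chain, meta to one another. The chain is joined to the ring through C5. C5 bears one hydrogen and is doubly bonded to C4, which also bears one hydrogen, and this alkene is drawn trans. C4 is singly bonded to C2, a methylene carbon. C2 carries the silyl group, whose silicon, Si9, has three hydrogens and no other carbon on it. The chain therefore reads, from the ring outward: C5, C4, C2, Si9.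

Now read the product, `[CH2:2]=[CH:4][C@@H:5]([SiH3:9])c1cccc(Cl)c1`, against that. The atoms are the same, so this is an isomer of the starting material, and the ring and its chlorine are bonded just as they were. The silyl group now stands at the other end of the three-carbon unit. Si9-C5 forms, and Si9-C2 breaks. One bond forms and one breaks, both to the same silicon. The double bond moves as well: C2-C4 rises to a double bond, and C4-C5 drops to a single bond.

Look at what each reacting atom bears at the product end. C2 has become a terminal methylene end of a vinyl group, with its two hydrogens. C4 is the inner carbon of that vinyl group, still with its one hydrogen. C5 now holds four different groups: a hydrogen, the silyl group, the chlorophenyl ring and the vinyl group. It is a stereocentre, drawn as one configuration. In the reactant the alkene is joined directly to the ring; in the product C5 stands between them.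

How far a bond has come means the share that it has made of its change in Wiberg bond order between the path's two ends; energies are electronic, at B3LYP-D3(BJ)/def2-SVP, in the gas phase, counted from the minimum at the reactant end of the path. This step's barrier is 47.8 kcal/mol and its reaction energy +6.4 kcal/mol. The saddle point in numbers: Si9-C5 2.34 Å (bond order 0.24) and Si9-C2 2.42 Å (bond order 0.21). At the saddle point the two forming and breaking bonds have come 53% of their way on the mean; its class, 45 steps computed alike, has a median of 52%, with eight of ten from 50% to 54%: this step lies at the upper edge of that span, within a point of its end. Of these steps the half with a reaction energy of +4.2 kcal/mol or under has its saddle points at a median of 51%, the other half at 53%: in this class the bonds have come less far at the saddle points of the less uphill steps; this step is of the more uphill half. Its class beside two others computed alike, in the order of their median reaction energies; each gives that median and the median of how far the bonds have come at the saddle points: a [4+2] cycloaddition of an alpha-oxoketene with an alkyne to a 4H-pyran-4-one, 102 steps: -58.8 kcal/mol, 24%; a six-electron ring closure of a dienylketene to a cyclohexa-2,4-dienone, 118 steps: -28.6 kcal/mol, 27%; this step's class, 45 steps: +4.2 kcal/mol, 52%. Of every 100 steps of this step's class 0 have the bond in Si9-C5's place further along at the saddle point, 100 the one in Si9-C2's place, and in 0 the two are level or no call can be made; in this step Si9-C2 is the further along. Eight of ten or more of the steps of this step's class keep within 2 points of its median; allow for as much on a next step of the class; less far the less uphill that next step is.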